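The bonds at issue in `Fc1ccc([C@@:1]23O[C@@H:2]([CH:9]=[CH:4]2)[C:6](C(F)(F)F)=[C:8]3C(F)(F)F)cc1>>Fc1ccc(-[c:1]2o[cH:2][c:6](C(F)(F)F)[c:8]2C(F)(F)F)cc1.[CH:4]#[CH:9]` are C1-C4 and C2-C9. As drawn, from left to right, this step is a retro-Diels-Alder loss of an alkyne from a 7-oxanorbornadiene to a furan. The reactant is bicyclic, and C1 and C2 are its bridgehead carbons. An oxygen atom links them as a bridge of one atom, and two carbon bridges of two atoms each link them as well: C4 and C9 in one, C8 and C6 in the other. C1 is bonded to C4 and C8, and C2 is bonded to C9 and C6. C1 carries a fluorophenyl group, with the fluorine para to the point of attachment, while C2 carries one hydrogen. C8 and C6 each carry a trifluoromethyl group, and C4 and C9 each carry one hydrogen. Each of the two carbon bridges is a double bond in the reactant. C1 and C2 each have four neighbours there, and both are drawn as stereocentres. The single bonds C1-C4 and C2-C9 break, and the drawing shows no new bond between two atoms that were apart in the reactant. Two separate molecules stand on the product side. One is ethyne, in which C9-C4 rises to a triple bond. The other is the substituted furan, whose ring has five atoms, one of them the bridging oxygen of the reactant. In the furan as drawn, C1-C8 rises to a double bond, C6-C2 rises to a double bond, and C8-C6 drops to a single bond. C1 and C2 each have three neighbours there, and neither is a stereocentre. Only the level of the energy changes: the geometries are those of B3LYP-D3(BJ)/def2-SVP; the energies are electronic, in the gas phase; a reaction energy is the difference between the separate, relaxed molecules of the two sides. For this step the calculation gives a reaction energy of 4.4 kcal/mol at B3LYP/def2-SVP and of 11.7 kcal/mol at B3LYP-D3(BJ)/def2-SVP: a shift of +7.3 kcal/mol. Among the 242 steps counted for this class, the median shift is +7.0 kcal/mol, with eight of ten between +5.5 kcal/mol and +10.2 kcal/mol; this step is among those counted and lies inside that span. For a further step of this class, the reaction energy at B3LYP-D3(BJ)/def2-SVP is estimated as the one at B3LYP/def2-SVP plus 7.0 kcal/mol, give or take 3.2 kcal/mol, as far as that span reaches from the median; what the margin covers is the shift's spread among the counted steps, not the error of either level. For this step the rule yields 4.4 kcal/mol plus 7.0 kcal/mol, that is 11.4 kcal/mol; the calculation at B3LYP-D3(BJ)/def2-SVP has 11.7 kcal/mol; 0.3 kcal/mol apart, inside the margin.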